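Seeing the two structures, the forecaster thought at once of a four-centre addition across the carbon-nitrogen double bond. Note to self on names: partner A is `O=[C:5](O)[OH:4]`, which bears O4 and C5, and partner B is `[CH2:3]=[NH:8]`, which bears C3 and N8. The whole step is `[NH:8]=[CH2:3].O=[C:5](O)[OH:4]>>O=[C:5](O)[NH:8][CH2:3][OH:4]`, and the product is `O=C(O)NCO`.

What the drawings alone say. N8-C5 forms and C3-O4 forms. C5-O4 breaks. The hydroxyl group on O4 therefore leaves C5 and ends up on C3, and the reacting atoms N8, C5, O4 and C3 make a ring of four atoms.

The forecaster reasoned that a ring this small leaves the changing bonds little geometric freedom, and it expected a price in the barrier for that. It thought that the nitrogen lone pair would attack the carbonyl carbon as a reasonable nucleophile. The forecaster argued that C3 should then take on iminium-like character, and that this should pull O4 across. From this it expected the bond to nitrogen to be rather well formed at the saddle point, while it expected the new carbon-oxygen contact to be still long. The forecaster judged that the ring would resist an early geometry, and it thought that the partial bonds would prevent a late one. For the height, the forecaster reasoned from the usual range for four-centre hydroxyl transfers, and it expected the nucleophilic nitrogen to give some relief.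

Now the geometry of the optimised saddle point, bond by bond. On the nitrogen side it has N8-C5 at 1.61 Å at the transition state, on the way to N8-C5 at 1.36 Å at the product end of the path. The blind forecast of 1.65 Å for N8-C5 at the transition state is 0.04 Å longer than the calculated value and counts as a hit.

The oxygen side comes next. There the structure shows C3-O4 at 2.02 Å, against C3-O4 at 1.40 Å at the product end of the path. For this contact, the blind forecast of 1.95 Å for C3-O4 at the transition state is 0.07 Å shorter than the calculated value and counts as a hit.

The bond that is given up starts as C5-O4 at 1.35 Å at the reactant end of the path and stands as C5-O4 at 1.68 Å at the transition state.

How far have the bonds come, in terms other than length? A definition is needed for my later self: by bond order is meant the Wiberg bond order in the IAO basis, by charge the IAO charge, at B3LYP-D3(BJ)/def2-SVP. In those terms, N8-C5 has covered 58% of the way to its product bond order at the transition state, and C3-O4 has covered 36% of the way to its product bond order. For the breaking bond, C5-O4 has covered 47% of the way to its product bond order. Over the set, on average the three forming and breaking bonds stand at 47% of their change in bond order. The calculation also finds a synchronicity of 0.88 at the transition state, and the path runs in one stage. On where the saddle point sits along the path: the blind forecast that the transition state would be central holds: this is a central transition state.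

Charge moves between the molecules as well: partner B has given up 0.34 e of charge at the transition state.

Energies come at the end of these notes. The convention: unless something else is named, an energy here is an electronic energy at ωB97M-V/def2-TZVP on geometries from B3LYP-D3(BJ)/def2-SVP in the gas phase, and a barrier is counted from the separated molecules. Before the headline value, it is worth keeping how the climb splits between the two molecules. In the distortion and interaction analysis, the 61.8 kcal/mol of electronic energy to distort partner A, the 4.6 kcal/mol of electronic energy to distort partner B and the electronic interaction energy of -20.6 kcal/mol between them add up to the barrier of 45.8 kcal/mol in electronic energy above the separated molecules at B3LYP-D3(BJ)/def2-SVP in the gas phase. Between the two molecules, the electronic distortion energy of partner B at B3LYP-D3(BJ)/def2-SVP in the gas phase, 4.6 kcal/mol, is smaller than that of partner A, 61.8 kcal/mol.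

What is the height at the level that the forecast was asked about? The single-point energy gives a barrier in electronic energy above the separated molecules at ωB97M-V/def2-TZVP//B3LYP-D3(BJ)/def2-SVP in the gas phase that comes to 48.4 kcal/mol. The blind forecast of 33.0 kcal/mol for the barrier in electronic energy above the separated molecules at ωB97M-V/def2-TZVP//B3LYP-D3(BJ)/def2-SVP in the gas phase lies 15.4 kcal/mol under the calculated value.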